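The forecaster could see two drawn molecules, the product, and the list of bonds that change. It had no geometry of the saddle point, no energy, no charge and no bond order. As for the names, partner A is `[CH2:3]=[CH:9][C:7](=[CH2:4])CCC`, which bears C3, C4, C7 and C9, and partner B is `N#C/[CH:2]=[CH:5]/Cl`, which bears C2 and C5. The whole change, with labels on the reacting atoms, is `CCC[C:7]([CH:9]=[CH2:3])=[CH2:4].N#C/[CH:2]=[CH:5]/Cl>>CCC[C:7]1=[CH:9][CH2:3][C@H:2](C#N)[C@@H:5](Cl)[CH2:4]1`.

What do the drawings alone say? In partner A the propyl group stands on C7, and the two methylene ends are C3 and C4. In partner B the cyano group stands on C2 and the chlorine on C5. C3-C2 forms and C4-C5 forms, so a ring of six atoms closes in the product. C3-C9, C7-C4 and C2-C5 each drop to a single bond, while C9-C7 rises to a double bond.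

How would the two new bonds look at the saddle point? The forecaster reasoned that the cyano group polarizes partner B, so that the two new bonds should differ in length. It expected the bond to the carbon next to the cyano-bearing one to be the shorter of the two. The bond to the cyano-bearing carbon itself should then be the longer one, in the forecaster's view.

How high would the barrier be? The forecaster thought that the cyano group draws electron density out of the double bond of partner B. It reasoned that the propyl group makes partner A a better donor, and it expected a barrier to suit such a pair in the exo arrangement.

Where on the path would the saddle point stand? The forecaster judged that the forming bonds would still be much longer than in the product. It assumed that partner A would be only slightly distorted, so it expected an early transition state.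

Now the geometry. The optimised saddle point, in which the reacting atoms form a ring of six atoms in the exo shape, has C3-C2 at 2.43 Å at the transition state. For this bond, the forecast of 2.30 Å for C3-C2 is 0.13 Å shorter than the calculated value and counts as a hit. At the far end stands C3-C2 at 1.56 Å at the product end of the path.

The other new bond comes next. Here the calculation finds C4-C5 at 2.13 Å at the transition state. The forecast of 2.16 Å for C4-C5 is 0.03 Å longer than the calculated value and counts as a hit. The closed ring shows C4-C5 at 1.53 Å at the product end of the path.

What do the frontier orbitals of the two molecules say about the direction of charge flow? Between them, the gap from the HOMO of partner A to the LUMO of partner B at B3LYP-D3(BJ)/def2-SVP, 4.4 eV, is smaller than the gap from the HOMO of partner B to the LUMO of partner A at B3LYP-D3(BJ)/def2-SVP, 6.9 eV. A word on the bookkeeping: the charges are IAO charges and the bond orders are of Wiberg's kind, in the IAO basis, at B3LYP-D3(BJ)/def2-SVP. By that count, partner A has given up 0.15 e of charge at the transition state.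

What does it cost to reach this geometry? The convention comes before any energy: the level is ωB97M-V/def2-TZVP//B3LYP-D3(BJ)/def2-SVP in the gas phase and the energies are given in electronic energy, unless something else is named; a barrier is counted from the separated molecules. Bending the two molecules has its price, and the electronic distortion energy of partner B at B3LYP-D3(BJ)/def2-SVP in the gas phase, 12.2 kcal/mol, is smaller than that of partner A, 18.8 kcal/mol. Against that cost stands an electronic interaction energy of -18.9 kcal/mol between the two distorted partners at the transition state at B3LYP-D3(BJ)/def2-SVP in the gas phase.

How high is the climb? The answer depends on the method, and keeping the structures of the saddle point and of the minima on both sides as B3LYP-D3(BJ)/def2-SVP gave them, the barrier in electronic energy above the separated molecules in the gas phase is 12.0 kcal/mol at B3LYP-D3(BJ)/def2-SVP, 15.5 kcal/mol at B3LYP-D3(BJ)/def2-TZVP, 15.6 kcal/mol at M06-2X/6-311+G(d,p), 18.1 kcal/mol at M06-2X/def2-TZVP and 18.6 kcal/mol at ωB97M-V/def2-TZVP. On the height of the barrier, the blind forecast of 19.0 kcal/mol for the barrier in electronic energy above the separated molecules at ωB97M-V/def2-TZVP//B3LYP-D3(BJ)/def2-SVP in the gas phase lies 0.4 kcal/mol over the calculated value and counts as a hit.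

What lies on the other side of the saddle point? The computed product side gives a reaction energy in electronic energy between the separate, relaxed molecules of the two sides at ωB97M-V/def2-TZVP//B3LYP-D3(BJ)/def2-SVP in the gas phase that comes to -51.0 kcal/mol.

How far have the bonds come at the saddle point? The bond orders say that C3-C2 has made 28% of its change in bond order at the transition state, and that C4-C5 has made 41% of its change in bond order. Over both, on average the two forming bonds stand at 35% of their change in bond order. Regarding the course of the changes, along the path the bonds change in one stage. As to the place of the saddle point on the path, the blind forecast that the transition state would be early holds: the transition state is early.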